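`[CH2:6]=[N+:7]=[N-:2].COB(OC)/[CH:9]=[CH:1]/C>>COB(OC)[C@@H:9]1[CH2:6][N:7]=[N:2][C@H:1]1C`

`[CH2:6]=[N+:7]=[N-:2].C/[CH:9]=[CH:1]/C>>C[C@H:9]1[CH2:6][N:7]=[N:2][C@@H:1]1C`

One class holds both reactions shown: taken from left to right as drawn, either one is a 1,3-dipolar cycloaddition of a diazo compound to an alkene.

In both reactions the left-hand side holds diazomethane, whose chain runs from the methylene carbon C6 through the central nitrogen N7, with its formal positive charge, to the terminal nitrogen N2, with its formal negative charge. The second molecule on that side is in each case a trans alkene with the double bond C9-C1, and C1 carries a methyl group. The right-hand side of each reaction holds one molecule, a five-membered ring running through C9, C6, N7, N2 and C1 and back to C9, with no formal charge on any ring atom. Two bonds are new there: C6-C9 forms between the methylene carbon and one alkene carbon, and N2-C1 forms between the terminal nitrogen and the other alkene carbon. C6-N7 drops to a single bond, and C9-C1 drops to a single bond. The one group that is changed is the substituent on C9: a dimethoxyboryl group, attached through boron, in the dimethoxyboryl member, and a methyl group in the methyl member. This group sits directly on an atom whose bonds change: on the left-hand side on the alkene carbon C9, on the right-hand side on the ring carbon C9, which is bonded to C6 and C1.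

The reaction energies compared are electronic ones, from the single level B3LYP-D3(BJ)/def2-SVP; two reaction energies within 1.0 kcal/mol of each other are too close to call; otherwise the more negative one is named as the lower; one definition serves both members: right-hand side less left-hand side, taken between the separate, relaxed molecules of the two sides; reactants and products keep their gas-phase structures, and the solvent model is applied to these in a single-point calculation.

In the gas phase the dimethoxyboryl member shows a reaction energy of -32.4 kcal/mol, the methyl member one of -33.0 kcal/mol; with a difference of 0.6 kcal/mol no lower member is named.

Taken in a conductor-like polarizable continuum model of acetonitrile, the reaction energy is -34.2 kcal/mol in the dimethoxyboryl member's case and -35.3 kcal/mol in the methyl member's: a difference of 1.1 kcal/mol, and the methyl member lies lower.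

The difference, the methyl member's reaction energy less the dimethoxyboryl member's, is what a formal exchange would cost or give: the methyl member's reaction forwards together with the dimethoxyboryl member's backwards.

On going from the gas phase to the conductor-like model of acetonitrile the reaction energy of the dimethoxyboryl member shifts by -1.8 kcal/mol, the one of the methyl member by -2.3 kcal/mol; with its sign, the difference is -0.6 kcal/mol before and -1.1 kcal/mol after the change, 0.5 kcal/mol apart.

In this class, where 132 pairs of 150 reactions are counted, 0.6 kcal/mol is the median size of a difference's change, 1.6 kcal/mol that of a reaction energy's shift; in eight pairs out of ten the change is 1.3 kcal/mol or less; of 92 pairs with a lower member in the gas phase, that member is still the lower in the conductor-like model of acetonitrile in 84, the other one in none, and the call is too close in 8; the pairs counted for the class include this pair.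

Looking ahead to the next pair of this class, take the difference in the conductor-like model of acetonitrile to be its value in the gas phase: within 1.3 kcal/mol of that value eight times out of ten; of the 92 ranked pairs the ranking survives in 84; a difference changes by 0.6 kcal/mol in the median, a reaction energy on its own shifts by 1.6 kcal/mol: at least twice as much; what is measured is the change of medium, not the error of the continuum model.

Carried over unchanged, this pair's difference would be off by 0.5 kcal/mol, within the 1.3 kcal/mol allowed; and a ranking is possible in the conductor-like model of acetonitrile (the methyl member lower) but not in the gas phase.

How often such an estimate holds was counted on some computed cases of the class; for further cases it may hold less often.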